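Which bonds have to be made and broken, named by their atom labels, in `CCC[C:5]#[N+:4][CH-:1][C:8](C)=[CH2:7]>>CCC[C:5]1=[N:4][CH:1]=[C:8](C)[CH2:7]1`?

As drawn, from left to right, this step is a 1,5-electrocyclisation of a C-vinyl nitrile ylide.

What stands on the left? An open chain that carries two formal charges, plus on N4 and minus on C1. Along it, C5-N4 is drawn as a triple bond, C1-C8 as a single bond and C8-C7 as a double bond, with C7 as a methylene end.

What stands on the right? A neutral five-membered ring of one nitrogen and four carbons.

Which bond is new? C5-C7 forms and closes the ring.

Which bonds are gone? No link between two atoms breaks. C5-N4 is drawn as a double bond on the right, C8-C7 drops to a single bond, and C1-C8 rises to a double bond.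

What sits at the atoms of the new bond? C5 bears a propyl chain and C7 two hydrogens. Beside them, C8 bears a methyl group and C1 one hydrogen.

In this class one molecule becomes another; a reaction energy here is the product side's energy less the reactant side's, taken between the reactant and the product, each at its lowest located minimum; the geometries, the harmonic frequencies and the energies all come from one level, B3LYP-D3(BJ)/def2-SVP in the gas phase; free energies are for ideal gases at 298.15 K, each species at 1 atm.

This step's reaction energy is -40.4 kcal/mol in electronic energy and -37.6 kcal/mol in free energy: a correction of +2.8 kcal/mol.

The entropy term alone comes to +1.8 kcal/mol: as many molecules leave as entered, and what changes is mostly vibration; beside the entropy term stands +1.0 kcal/mol of zero-point energy and thermal enthalpy.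

Taking every class together, over 14,077 computed steps in which one molecule becomes another, none larger than 26 non-hydrogen atoms, the corrections have their median at 0.0 kcal/mol; -1.7 kcal/mol to +2.8 kcal/mol holds four in five; where no class is known, nothing is added to the electronic reaction energy; keep a margin of 2.8 kcal/mol.

The 99 steps counted for this class have their median correction at +3.4 kcal/mol, and four in five of the corrections lie between +2.6 kcal/mol and +4.0 kcal/mol; this step's own correction lies inside that range.

Knowing the class sharpens the estimate: add 3.4 kcal/mol to the electronic reaction energy of a further step to reach the one in free energy, margin 0.8 kcal/mol, that range's farthest reach from its median; what the margin covers is the correction's spread, not the error of a reaction energy.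

Here the rule by the count of molecules leaves -40.4 kcal/mol as it stands, and the calculation gives -37.6 kcal/mol: a gap of 2.8 kcal/mol, inside that rule's margin of 2.8 kcal/mol.

The class's rule yields -40.4 kcal/mol plus 3.4 kcal/mol, that is -37.0 kcal/mol, and leaves 0.6 kcal/mol to the computed -37.6 kcal/mol: inside the class's margin of 0.8 kcal/mol; the nearer estimate is the class's. With the geometries unchanged, a better level, ωB97M-V/def2-TZVP, gives this step an electronic reaction energy of -48.9 kcal/mol.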